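Note to self on this series: the one place that varies is the aryl group on the methylene of the alkyne, and five groups are tried there: 4-methoxyphenyl, 3-methoxyphenyl, 3,5-difluorophenyl, 2-methoxyphenyl and 2-chlorophenyl. The 4-methoxyphenyl member as drawn: `[N-:6]=[N+:7]=[O:5].COc1ccc(C[C:8]#[CH:3])cc1>>COc1ccc(C[c:8]2[o:5][n:7][n:6][cH:3]2)cc1`.

All five share the three-atom molecule `[N-:6]=[N+:7]=[O:5]`, with O5 at one end, N6 at the other and N7 in the centre. The alkyne, here `[CH:3]#[C:8]Cc1ccc(OC)cc1`, has an inner carbon C8 that bears the methylene and a terminal carbon C3 that bears a hydrogen. Two bonds form, O5-C8 and N6-C3, and no bond is drawn as breaking. The reacting atoms O5, N7, N6, C3 and C8 make a ring of five atoms at the transition state. C8-C3 starts as the triple bond of the alkyne and ends as a bond of the ring. In the product, `COc1ccc(C[c:8]2[cH:3][n:6][n:7][o:5]2)cc1`, the methylene and its aryl group hang on C8.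

The varied part touches no reacting atom. The methylene lies between the aryl ring and C8, in every member. Sorting by place on the aryl ring gives three groups. In `C#CCc1ccccc1OC` and `C#CCc1ccccc1Cl` the methoxy group and the chlorine sit one ring bond away from the carbon carrying the methylene. In `C#CCc1cccc(OC)c1` and `C#CCc1cc(F)cc(F)c1` the methoxy group and each of the two fluorines sit two ring bonds away from it. In the 4-methoxyphenyl member the methoxy group sits three ring bonds away, opposite that carbon. Sorted the other way, three members carry a methoxy group, one a chlorine and one two fluorines.

Open questions: how high is the barrier in each member, how wide is the spread, and what else changes from member to member along with it?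

Convention for all the numbers here: what follows is electronic energy at ωB97M-V/def2-TZVP on geometries from B3LYP-D3(BJ)/def2-SVP in the gas phase, with each barrier counted from the separated molecules, wherever nothing else is named.

Start with the two methoxy members whose group sits away from the methylene-bearing carbon's neighbours: the barrier in electronic energy above the separated molecules at ωB97M-V/def2-TZVP//B3LYP-D3(BJ)/def2-SVP in the gas phase for the 4-methoxyphenyl member, 27.9 kcal/mol, and that for the 3-methoxyphenyl member, 28.1 kcal/mol, are about the same. Now the pair with a group one ring bond away: the barrier in electronic energy above the separated molecules at ωB97M-V/def2-TZVP//B3LYP-D3(BJ)/def2-SVP in the gas phase for the 2-methoxyphenyl member, 27.2 kcal/mol, is lower than that for the 2-chlorophenyl member, 28.6 kcal/mol. The member with two fluorines has a 28.3 kcal/mol barrier in electronic energy above the separated molecules at ωB97M-V/def2-TZVP//B3LYP-D3(BJ)/def2-SVP in the gas phase for the 3,5-difluorophenyl member. Over all five, the calculation finds a range of 1.4 kcal/mol between the lowest and the highest value of the barrier in electronic energy above the separated molecules at ωB97M-V/def2-TZVP//B3LYP-D3(BJ)/def2-SVP in the gas phase in the series.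

Does the reaction energy change along with the barrier? With the methoxy group one ring bond away there is a reaction energy for the 2-methoxyphenyl member of -48.8 kcal/mol in electronic energy between the separate, relaxed molecules of the two sides at ωB97M-V/def2-TZVP//B3LYP-D3(BJ)/def2-SVP in the gas phase. Two ring bonds away there is a reaction energy for the 3-methoxyphenyl member of -47.4 kcal/mol in electronic energy between the separate, relaxed molecules of the two sides at ωB97M-V/def2-TZVP//B3LYP-D3(BJ)/def2-SVP in the gas phase. Three ring bonds away there is a reaction energy for the 4-methoxyphenyl member of -48.0 kcal/mol in electronic energy between the separate, relaxed molecules of the two sides at ωB97M-V/def2-TZVP//B3LYP-D3(BJ)/def2-SVP in the gas phase. For chlorine, back at one ring bond, the computed value is a reaction energy for the 2-chlorophenyl member of -46.8 kcal/mol in electronic energy between the separate, relaxed molecules of the two sides at ωB97M-V/def2-TZVP//B3LYP-D3(BJ)/def2-SVP in the gas phase. The two fluorines go with a reaction energy for the 3,5-difluorophenyl member of -45.8 kcal/mol in electronic energy between the separate, relaxed molecules of the two sides at ωB97M-V/def2-TZVP//B3LYP-D3(BJ)/def2-SVP in the gas phase.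

Then the geometry: what are the two forming distances at the transition state? The optimised structures of the methoxy members have lengths of 2.19 Å for O5-C8 and 2.01 Å for N6-C3 at the transition state of the 4-methoxyphenyl member, lengths of 2.18 Å for O5-C8 and 2.02 Å for N6-C3 at the transition state of the 3-methoxyphenyl member and lengths of 2.19 Å for O5-C8 and 2.02 Å for N6-C3 at the transition state of the 2-methoxyphenyl member. The two members with fluorine or chlorine have lengths of 2.17 Å for O5-C8 and 2.01 Å for N6-C3 at the transition state of the 3,5-difluorophenyl member and lengths of 2.17 Å for O5-C8 and 2.02 Å for N6-C3 at the transition state of the 2-chlorophenyl member.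

One more quantity, and a definition for it: by bond order is meant the Wiberg bond order in the IAO basis, at B3LYP-D3(BJ)/def2-SVP. How far have the two new bonds come at the transition state? Take the methoxy group at one ring bond: O5-C8 stands at 21% of its change in bond order at the transition state of the 2-methoxyphenyl member, and N6-C3 stands at 31% of its change in bond order. Now the two fluorines: O5-C8 stands at 22% of its change in bond order at the transition state of the 3,5-difluorophenyl member, and N6-C3 stands at 32% of its change in bond order. For the place of the saddle point on the path, the transition state is early in all five members.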